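`CC(C)/[CH:4]=[S+:6]/[O-:5].C[C:1](C)=[CH:7]C(F)F>>CC(C)[C@H:4]1[S:6][O:5][C@H:7](C(F)F)[C:1]1(C)C`

`CC(C)/[CH:4]=[S+:6]/[O-:5].C[C:1](C)=[CH:7]C=O>>CC(C)[C@@H:4]1[S:6][O:5][C@@H:7](C=O)[C:1]1(C)C`

The two reactions shown share their class: either one, taken from left to right as drawn, is a 1,3-dipolar cycloaddition of a sulfine (a thiocarbonyl oxide) to an alkene.

Same in both members: the left-hand side holds the sulfine, with an isopropyl group on C4, a double bond C4-S6, the positive formal charge on S6 and the negative one on O5. Beside it stands an alkene whose double bond joins C1, carrying two methyl groups, to C7, carrying one hydrogen and the varied group. The right-hand side is a single molecule with a five-membered ring running C4, S6, O5, C7, C1 and back to C4. The right-hand side has two bonds that the left-hand side has not: C4-C1, a new bond, and O5-C7, a new bond. Gone are the two double bonds: C4-S6 drops to a single bond, and C1-C7 drops to a single bond. The formal charges on S6 and O5 are gone as well. Now the one change between the reactions. The difluoromethyl member has a difluoromethyl group on C7, and the formyl member has a formyl group on C7. On the left-hand side that group sits directly on the alkene carbon C7, an atom whose bonds change; on the right-hand side it sits on the same atom, now a ring carbon bonded to O5.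

A reaction energy is, for both members, the difference between the separate, relaxed molecules of the two sides, left-hand side subtracted from right-hand side; the four numbers rest on the structures optimised in the gas phase; only the medium changes; the reaction energies stay electronic and at B3LYP-D3(BJ)/def2-SVP; which member has the lower, that is the more negative, reaction energy is said only for differences above 1.0 kcal/mol.

The difluoromethyl member has a reaction energy of -40.7 kcal/mol in the gas phase, the formyl member one of -35.6 kcal/mol; the difference comes to 5.1 kcal/mol, and the lower value belongs to the difluoromethyl member.

In a conductor-like polarizable continuum model of toluene the reaction energy of the difluoromethyl member is -38.9 kcal/mol and that of the formyl member -33.3 kcal/mol: a difference of 5.6 kcal/mol, and the difluoromethyl member lies lower.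

The formyl member's reaction energy less the difluoromethyl member's equals the energy of an exchange on paper, in which the formyl member's reaction runs forwards and the difluoromethyl member's backwards.

The difluoromethyl member's reaction energy shifts by +1.8 kcal/mol between the gas phase and the conductor-like model of toluene; the formyl member's shifts by +2.3 kcal/mol; the difference reads +5.1 kcal/mol in the gas phase and +5.6 kcal/mol in the conductor-like model of toluene and so changes by 0.5 kcal/mol.

For this class the count runs over 480 pairs, which draw on 376 reactions: a reaction energy shifts by 1.8 kcal/mol in the median, a difference by 0.3 kcal/mol (sizes only); eight in ten differences change by 0.5 kcal/mol at most; of 374 pairs with a lower member in the gas phase, that member is still the lower in the conductor-like model of toluene in 364, the other one in none, and the call is too close in 10; that count includes this pair.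

Looking ahead to the next pair of this class, take the difference in the conductor-like model of toluene to be its value in the gas phase: within 0.5 kcal/mol of that value eight times out of ten; the ranking is kept in 364 of 374 ranked pairs; the 0.3 kcal/mol of a difference compares with 1.8 kcal/mol for a reaction energy on its own: at least double; the counts compare one setting with the other and give no verdict on the continuum model.

Carried over unchanged, this pair's difference would be off by 0.5 kcal/mol, within the 0.5 kcal/mol allowed; and the difluoromethyl member keeps the lower reaction energy from the gas phase to the conductor-like model of toluene.

How often such an estimate holds was counted on some computed cases of the class; for further cases it may hold less often.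

Oxidised sulfur needs a larger basis than def2-SVP. On the same geometries the more reliable ωB97M-V/def2-TZVP gives gas-phase reaction energies of -32.2 kcal/mol for the difluoromethyl member and -29.3 kcal/mol for the formyl member.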